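`CCOc1cc[c:9]([N+:1]#[C-:5])cc1`

Two bonds are in play in this step. C9-C5 forms and C9-N1 breaks. The reaction as drawn is `CCOc1cc[c:9]([N+:1]#[C-:5])cc1>>CCOc1cc[c:9]([C:5]#[N:1])cc1`.

As drawn, from left to right, this step is a rearrangement of an isocyanide to a nitrile.

It pays to read the drawing slowly, the way you read any scheme before you order chemicals for it. C9 is a carbon of a six-membered benzene ring, and the ethoxy group stands on the ring carbon directly across from it. The ring and the ethoxy group are drawn the same on both sides of the arrow. On the left, C9 carries N1, and N1 carries the end carbon C5; N1 has a formal plus charge and C5 a formal minus charge. On the right, C9 carries C5, and C5 carries N1, with neither atom charged. N1 and C5 are joined by a triple bond on both sides. The unit made of these two atoms is therefore tied to the ring through N1 on the left and through C5 on the right. The drawing shows one molecule going in and one molecule coming out, with no reagent and no second partner, so all the atoms on the left are still there on the right.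

A drawing like this leaves the practical questions open. How high is the climb from the reactant? Where along the path does the transition state lie? Do the two bonds change together, or one after the other? And how do the two ends of the path compare in energy?

The level is B3LYP-D3(BJ)/def2-SVP in the gas phase and the energies are given in electronic energy, unless something else is named; a barrier is counted from the minimum at the reactant end of the path. Bond orders are Wiberg bond orders in the IAO basis.

How many stages does the path have? The path has a single stage.

The atom to watch on the way across is C9, along with its two partners. Here is a first look at those distances and bond orders: at 50% of the stretch of the path in which the bonds change the electronic energy at B3LYP-D3(BJ)/def2-SVP in the gas phase is 39.1 kcal/mol above the minimum at the reactant end of the path, with C9-C5 at 1.72 Å (bond order 0.53), C9-N1 at 1.62 Å (0.65).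

Now for the question of sequence, which calls for taking each bond on its own and asking where along the stretch it gets through its change. C9-C5 reaches half of its change at 53% of the stretch of the path in which the bonds change, and C9-N1 reaches half of its change at 58% of that stretch.

Where, then, is the transition state? The transition state comes at 66% of that stretch. C9 and its two partners stand like this at that spot: at 66% of the stretch of the path in which the bonds change the electronic energy at B3LYP-D3(BJ)/def2-SVP in the gas phase is 41.5 kcal/mol above the minimum at the reactant end of the path, with C9-C5 at 1.62 Å (bond order 0.72), C9-N1 at 1.81 Å (0.42). Judged by how far the bond changes have come, the transition state is late.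

What does it cost to get there? The climb comes out as a 41.5 kcal/mol barrier in electronic energy above the minimum at the reactant end of the path at B3LYP-D3(BJ)/def2-SVP in the gas phase. Beside it stands a 36.8 kcal/mol barrier in electronic energy above the minimum at the reactant end of the path at ωB97M-V/def2-TZVP//B3LYP-D3(BJ)/def2-SVP in the gas phase.

Past the saddle point, one more look at the same two distances is worth taking, at the close of the stretch in which the bonds change. At 100% of the stretch of the path in which the bonds change the electronic energy at B3LYP-D3(BJ)/def2-SVP in the gas phase is 20.3 kcal/mol above the minimum at the reactant end of the path, with C9-C5 at 1.48 Å (bond order 1.00), C9-N1 at 2.23 Å (0.04). The point at 100% of that stretch is not the path's end: its energy stands 40.4 kcal/mol above the minimum at the product end of the path. Over the whole step the calculation finds a reaction energy of -20.1 kcal/mol in electronic energy between the minima at the two ends of the path at B3LYP-D3(BJ)/def2-SVP in the gas phase.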